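At the reactant end of the path stand two partners, and this discussion of the case starts from them, as drawn: `C=C/[CH:1]=[N+:2](\C)[CH2-:9].C[C:3]#[C:4]CC#N>>C=C[C@@H:1]1[N:2](C)[CH2:9][C:3](C)=[C:4]1CC#N`. The step drawn here, read from left to right, is a 1,3-dipolar cycloaddition of an azomethine ylide to an alkyne.

In `C=C/[CH:1]=[N+:2](\C)[CH2-:9]`, C1 carries a vinyl group and is double-bonded to N2, which bears the formal positive charge and a methyl group; N2 is also singly bonded to C9, a methylene carbon with the formal negative charge. In `C[C:3]#[C:4]CC#N`, C3 and C4 are joined by a triple bond; C3 carries a methyl group, and C4 carries a methylene group that ends in the cyano group. The product, `C=C[C@H:1]1[C:4](CC#N)=[C:3](C)[CH2:9][N:2]1C`, shows what must happen to these atoms. Two bonds form, C1-C4 and C9-C3, and they close a five-membered ring made up of C1, N2, C9, C3 and C4. C1-N2 drops to a single bond, C3 and C4 stay linked in the ring by a double bond, and the formal charges are gone. The vinyl group stays on C1, the methyl groups stay on N2 and C3, and the side chain with the cyano group stays on C4.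

The drawing settles the connectivity and leaves the energetics open: how high the path climbs between its two ends, and where along it the transition state lies, are matters for the calculation alone. For all that comes next, read every energy as electronic energy at B3LYP-D3(BJ)/def2-SVP in the gas phase unless the sentence names something else, and every barrier as measured from the complex of the two partners. Likewise, by bond order is meant the Wiberg bond order in the IAO basis.

The atoms to watch along the path are C1 and C4 on one side, C9 and C3 on the other. 1% of the way along the stretch of the path in which the bonds change the electronic energy at B3LYP-D3(BJ)/def2-SVP in the gas phase lies 4.0 kcal/mol above the complex of the two partners; C1-C4 measures 2.84 Å (bond order 0.05), C9-C3 measures 2.76 Å (0.07).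

How high does the transition state stand? The calculation gives a barrier of 7.3 kcal/mol at B3LYP-D3(BJ)/def2-SVP in the gas phase, in electronic energy, above the complex of the two partners. Beside it stands a barrier of 7.8 kcal/mol at ωB97M-V/def2-TZVP//B3LYP-D3(BJ)/def2-SVP in the gas phase, in electronic energy, above the complex of the two partners.

Where along the path does that transition state lie? 28% of the stretch of the path in which the bonds change lies before the transition state. And how far have the two forming bonds come there? At the transition state the two forming bonds stand, on average, at 21% of their change in bond order; under 40% counts as early and over 60% as late, so it is early; the per cent of the stretch measures something else, the place on the way. Over the whole course, the path has a single stage.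

The bonds to read again are C1-C4 and C9-C3. 99% of the way along the stretch of the path in which the bonds change the electronic energy at B3LYP-D3(BJ)/def2-SVP in the gas phase lies 50.8 kcal/mol below the complex of the two partners; C1-C4 measures 1.62 Å (bond order 0.92), C9-C3 measures 1.54 Å (0.97). At 99% of that stretch the path is not yet at its end: the energy there lies 15.2 kcal/mol above the minimum at the product end of the path. The step carries a -66.0 kcal/mol reaction energy at B3LYP-D3(BJ)/def2-SVP in the gas phase, in electronic energy, between the minima at the two ends of the path.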